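Let us start with what we have on the board: `C[SiH:4](C)[O:3]/[CH:5]=[CH:6]\[CH:7]=[N:1]\C(F)F>>C[SiH:4](C)[N:1](C(F)F)/[CH:7]=[CH:6]\[CH:5]=[O:3]`. On the left, Si4 carries two methyl groups and a hydrogen, and it is bonded to O3. O3 sits on C5, C5 is double-bonded to C6, C6 is joined to C7, and C7 is double-bonded to N1. N1 carries the difluoromethyl group. On the right, Si4 sits on N1, and O3 stands at the end of the chain, double-bonded to C5. So the N1-Si4 bond forms and the O3-Si4 bond breaks. C7-C6 rises to a double bond, and C5-O3 rises to a double bond. N1-C7 drops to a single bond, and C6-C5 drops to a single bond.

As drawn, from left to right, this step is a 1,5-shift of a silyl group from oxygen to nitrogen.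

How hard should this be? The forecaster reasoned that the drawn double bonds would hold O3 and N1 on one side of the chain. It pictured Si4 briefly bound to both atoms. The forecaster assumed that silicon would expand readily to five-coordinate. It expected the small groups on Si4 to cost nothing at the saddle point.

And where should the step end? The forecaster reasoned that the silicon-oxygen bond would be stronger than the silicon-nitrogen bond. That alone should push the step uphill. It expected conjugation of the N1 lone pair through the chain, and the new carbon-oxygen double bond, to give some of that back. The forecaster thought that the difluoromethyl group would weaken that donation and make N1 a poorer partner for Si4. It concluded that the step should end uphill of its start.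

Now we need energies. What follows is electronic energy at ωB97M-V/def2-TZVP on geometries from B3LYP-D3(BJ)/def2-SVP in the gas phase wherever nothing else is named, with each barrier counted from the reactant at its lowest located minimum. The calculation finds a barrier in electronic energy above the reactant at its lowest located minimum at ωB97M-V/def2-TZVP//B3LYP-D3(BJ)/def2-SVP in the gas phase that comes to 6.1 kcal/mol. On the height of the saddle point, the blind forecast of 25.0 kcal/mol for the barrier in electronic energy above the reactant at its lowest located minimum at ωB97M-V/def2-TZVP//B3LYP-D3(BJ)/def2-SVP in the gas phase lies 18.9 kcal/mol over the calculated value.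

From where do we count? A second starting point deserves a line on the board, and here we write down a barrier in electronic energy above the minimum at the reactant end of the path at ωB97M-V/def2-TZVP//B3LYP-D3(BJ)/def2-SVP in the gas phase that comes to 6.1 kcal/mol.

Next we change the method and leave the atoms where they are. Keeping the structures of the saddle point and of the minima on both sides as B3LYP-D3(BJ)/def2-SVP gave them, the barrier in electronic energy above the reactant at its lowest located minimum in the gas phase is 6.1 kcal/mol at B3LYP-D3(BJ)/def2-SVP, 6.4 kcal/mol at B3LYP-D3(BJ)/6-31G(d), 7.4 kcal/mol at M06-2X/6-311+G(d,p), 4.8 kcal/mol at PBE0-D3(BJ)/def2-TZVP and 6.1 kcal/mol at ωB97M-V/def2-TZVP. Set against B3LYP-D3(BJ)/def2-SVP, B3LYP-D3(BJ)/6-31G(d)//B3LYP-D3(BJ)/def2-SVP moves the barrier, counted from the reactant at its lowest located minimum, by 0.3 kcal/mol, which counts as about the same, both in electronic energy in the gas phase. Set against B3LYP-D3(BJ)/def2-SVP, M06-2X/6-311+G(d,p)//B3LYP-D3(BJ)/def2-SVP raises the barrier, counted from the reactant at its lowest located minimum, by 1.3 kcal/mol, both in electronic energy in the gas phase. Set against B3LYP-D3(BJ)/def2-SVP, PBE0-D3(BJ)/def2-TZVP//B3LYP-D3(BJ)/def2-SVP lowers the barrier, counted from the reactant at its lowest located minimum, by 1.3 kcal/mol, both in electronic energy in the gas phase.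

Where does the step lead? The path ends with a 0.3 kcal/mol reaction energy in electronic energy between the minima at the two ends of the path at ωB97M-V/def2-TZVP//B3LYP-D3(BJ)/def2-SVP in the gas phase. We also note a 0.3 kcal/mol reaction energy in electronic energy between the minima at the two ends of the path at B3LYP-D3(BJ)/def2-SVP in the gas phase. The calculation has a 0.3 kcal/mol reaction energy in electronic energy between the separate, relaxed molecules of the two sides at ωB97M-V/def2-TZVP//B3LYP-D3(BJ)/def2-SVP in the gas phase. As to the balance of the two sides, the blind forecast of 9.0 kcal/mol for the reaction energy in electronic energy between the separate, relaxed molecules of the two sides at ωB97M-V/def2-TZVP//B3LYP-D3(BJ)/def2-SVP in the gas phase lies 8.7 kcal/mol over the calculated value.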